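In `c1ccc([N-:5][N+:6]#[CH:3])cc1` a phenyl ring sits on N5, a lone hydrogen sits on C3, and N6 stands between them. N5 carries the formal negative charge and N6 the formal positive one. In `COC[CH:2]=[CH2:1]` the methoxymethyl group sits on C2, and C1 is the terminal methylene end. The whole step as drawn is `c1ccc([N-:5][N+:6]#[CH:3])cc1.COC[CH:2]=[CH2:1]>>COC[C@H:2]1[N:5](c2ccccc2)[N:6]=[CH:3][CH2:1]1`. Two bonds form, C3-C1 and N5-C2, while C1-C2 drops to a single bond and C3-N6 drops from a triple to a double bond. The product `COC[C@@H:2]1[CH2:1][CH:3]=[N:6][N:5]1c1ccccc1` holds a five-membered ring with the phenyl ring still on N5 and the methoxymethyl group still on C2.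

As drawn, from left to right, this step is a 1,3-dipolar cycloaddition of a nitrile imine to an alkene.

The forecaster reasoned that the phenyl on N5 would delocalize the negative charge of the dipole and add to the barrier. The forecaster thought the methoxymethyl group would neither activate the alkene nor greatly hinder it. The forecaster argued that the reaction energy would come from trading two pi bonds for two sigma bonds. The forecaster assumed that lost conjugation at the phenyl ring would temper that energy slightly.

So how high is the barrier? For everything below, the level is ωB97M-V/def2-TZVP//B3LYP-D3(BJ)/def2-SVP in the gas phase, the energies are given in electronic energy and a barrier is counted from the separated molecules, unless something else is named. The calculation finds a 6.0 kcal/mol barrier in electronic energy above the separated molecules at ωB97M-V/def2-TZVP//B3LYP-D3(BJ)/def2-SVP in the gas phase. The blind forecast of 11.0 kcal/mol for the barrier in electronic energy above the separated molecules at ωB97M-V/def2-TZVP//B3LYP-D3(BJ)/def2-SVP in the gas phase came out 5.0 kcal/mol too high.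

Now the kinds of energy, one at a time. Zero-point energy comes in with a 7.2 kcal/mol barrier in electronic energy with zero-point energy above the separated molecules at ωB97M-V/def2-TZVP//B3LYP-D3(BJ)/def2-SVP in the gas phase. Enthalpy comes next, with a 6.9 kcal/mol barrier in enthalpy above the separated molecules at ωB97M-V/def2-TZVP//B3LYP-D3(BJ)/def2-SVP in the gas phase. The free-energy count opens with a 19.0 kcal/mol barrier in free energy (harmonic, 1 atm) above the separated molecules at ωB97M-V/def2-TZVP//B3LYP-D3(BJ)/def2-SVP in the gas phase. The low modes then bring a 20.4 kcal/mol barrier in free energy (low modes after Grimme, 1 atm) above the separated molecules at ωB97M-V/def2-TZVP//B3LYP-D3(BJ)/def2-SVP in the gas phase.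

The standard state is the reference concentration or pressure assigned to each species in a free energy, and for dissolved species it is a fixed molarity. That reference brings a 17.1 kcal/mol barrier in free energy (harmonic, 1 M) above the separated molecules at ωB97M-V/def2-TZVP//B3LYP-D3(BJ)/def2-SVP in the gas phase. The series closes on an 18.5 kcal/mol barrier in free energy (low modes after Grimme, 1 M) above the separated molecules at ωB97M-V/def2-TZVP//B3LYP-D3(BJ)/def2-SVP in the gas phase.

Every count so far starts from the separated molecules. The other zero is the complex of the two partners, the minimum at the reactant end of the path. Counted from the complex of the two partners the barrier in electronic energy at B3LYP-D3(BJ)/def2-SVP in the gas phase is 5.1 kcal/mol higher than counted from the separated molecules. The depth of the complex is no sharp number here: in a double-zeta basis close partners borrow each other's basis functions, and that lowers both the complex and the transition state by a few kcal/mol against the separated molecules. Now the same complex serves as the zero for a few final barriers.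

From there the calculation has a 10.0 kcal/mol barrier in electronic energy above the complex of the two partners at ωB97M-V/def2-TZVP//B3LYP-D3(BJ)/def2-SVP in the gas phase. The free-energy count from this zero opens with a 13.7 kcal/mol barrier in free energy (harmonic, 1 atm) above the complex of the two partners at ωB97M-V/def2-TZVP//B3LYP-D3(BJ)/def2-SVP in the gas phase. The low modes give a 12.3 kcal/mol barrier in free energy (low modes after Grimme, 1 atm) above the complex of the two partners at ωB97M-V/def2-TZVP//B3LYP-D3(BJ)/def2-SVP in the gas phase.

Last, where the step leads. The path has a reaction energy that comes to -63.8 kcal/mol in electronic energy between the minima at the two ends of the path at ωB97M-V/def2-TZVP//B3LYP-D3(BJ)/def2-SVP in the gas phase. The geometry method has a reaction energy that comes to -58.5 kcal/mol in electronic energy between the minima at the two ends of the path at B3LYP-D3(BJ)/def2-SVP in the gas phase. The two sides show a reaction energy that comes to -70.5 kcal/mol in electronic energy between the separate, relaxed molecules of the two sides at ωB97M-V/def2-TZVP//B3LYP-D3(BJ)/def2-SVP in the gas phase. The blind forecast of -52.0 kcal/mol for the reaction energy in electronic energy between the separate, relaxed molecules of the two sides at ωB97M-V/def2-TZVP//B3LYP-D3(BJ)/def2-SVP in the gas phase came out 18.5 kcal/mol too high.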